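`FC(F)(F)[C:2]#[N+:6][O-:5].O=C1C=CC(=O)[CH:9]=[C:4]1F`

A trifluoromethyl group sits on C2 of `FC(F)(F)[C:2]#[N+:6][O-:5]`, and C2 is joined by a triple bond to N6, which carries O5. As drawn, N6 bears a formal positive charge and O5 a formal negative charge. The second molecule, `O=C1C=CC(=O)[CH:9]=[C:4]1F`, is a fluorobenzoquinone: a six-membered carbon ring with two carbonyl groups, separated on each side by two ring carbons, and two carbon-carbon double bonds. One of these double bonds joins C4 and C9. C4 carries a fluorine atom and C9 a hydrogen atom, and each of the two is bonded to a different carbonyl carbon of the ring. The other ring double bond carries a hydrogen atom on each of its carbons and stands on neither list of changing bonds. In the reaction, the two ends of the three-atom chain add across the double bond between C4 and C9. Two bonds form in this step: C2-C4 and O5-C9. C4-C9 drops to a single bond, and C2-N6 drops to a double bond. At the transition state the reacting atoms C2, N6, O5, C9 and C4 form a ring of five atoms. The product, `O=C1C=CC(=O)[C@H:9]2[O:5][N:6]=[C:2](C(F)(F)F)[C@@:4]12F`, is bicyclic: the six-membered ring stays, and a new five-membered ring shares C4 and C9 with it. The fluorine atom stays on C4, which now carries no hydrogen and is bonded to C2, C9 and a carbonyl carbon. The hydrogen atom stays on C9, which also carries O5. The trifluoromethyl group stays on C2, which lies in the new ring next to N6. Both carbonyl groups and the other ring double bond appear in the product as they do in the quinone. C4 and C9 are stereocentres in the product as drawn.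

As drawn, this reaction is a 1,3-dipolar cycloaddition of a nitrile oxide to an alkene; a card of that class is counted over 54 such reactions that we have computed ourselves, each with a path that joins its two ends; all of them pair a nitrile oxide with a doubly activated cyclic alkene. A barrier counts from the separated molecules; all energies are electronic, at ωB97M-V/def2-TZVP//B3LYP-D3(BJ)/def2-SVP in the gas phase. The card's barriers have a median of 7.4 kcal/mol; eight of ten lie between 5.1 kcal/mol and 12.6 kcal/mol. As an estimate for a member left out, the median of the others has a mean absolute error of 2.3 kcal/mol; for 56% of the members it lies within two kcal/mol. For this reaction the estimate, the median of the other members, is 7.3 kcal/mol. The barrier from the calculation itself is 15.0 kcal/mol. Against the card's middle eight tenths this barrier lies over the span's upper end. The estimate missed by 7.7 kcal/mol, too low; that is larger than the card's mean error of 2.3 kcal/mol. At the saddle point, C2-C4: between 2.11 Å and 2.24 Å in eight of ten of the card's reactions, 2.17 Å by the card's estimate, 2.13 Å in the calculation; O5-C9: between 2.20 Å and 2.38 Å in eight of ten of the card's reactions, 2.29 Å by the card's estimate, 2.31 Å in the calculation. By how far its bonds have changed, this is an early transition state.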